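What happens at the reacting atoms when this nitrone meets this imine, and how high is the barrier?

Let us start from the drawing: `C1C[N+:3]([O-:8])=[CH:7]C1.C[N:1]=[CH2:9]>>C[N:1]1[O:8][N:3]2CCC[C@H:7]2[CH2:9]1`. In the imine `[CH2:9]=[N:1]C`, a methyl group sits on N1 and C9 is a methylene end; in the nitrone `[O-:8][N+:3]1=[CH:7]CCC1`, C7 carries one hydrogen and a ring methylene, and N3 carries O8 and a ring methylene. As drawn, from left to right, this step is a 1,3-dipolar cycloaddition of a nitrone to an imine. This way round is one of two ways in which these two partners could add; calculation alone does not settle which way such partners take in an experiment.

O8 bears the negative formal charge and N3 the positive one. The new bond C7-C9 forms, and the new bond O8-N1 forms. C7-N3 drops to a single bond, and C9-N1 drops to a single bond. In the product `C[N:1]1[CH2:9][C@@H:7]2CCC[N:3]2[O:8]1`, N1, O8, N3, C7 and C9 make up a new five-membered ring, and N3 and O8 carry no formal charge.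

Barriers are told in electronic energy, at B3LYP-D3(BJ)/def2-SVP; nothing was optimised in a solvent model: the gas-phase geometries are kept, and the energy in such a model is computed on them as they are; a barrier is counted from the separated molecules. In the gas phase this step's barrier is 15.3 kcal/mol; in a conductor-like polarizable continuum model of acetonitrile it is 17.2 kcal/mol: a change of +1.9 kcal/mol. With 63 steps of this class counted, the shifts centre on a median of +3.7 kcal/mol, with eight of ten inside +2.4 kcal/mol to +4.8 kcal/mol; this step, itself not counted, lies below that span; this step carries the note above, and most steps with such a note were left out of such counts. Should a further step of the class come up, the class's rule gives that step's barrier in the conductor-like model of acetonitrile as the one in the gas phase plus 3.7 kcal/mol; the margin that goes with the estimate is 1.3 kcal/mol (so far does the span reach from its median); the margin speaks of the shift alone and leaves open whether the continuum model is right. On the present step 15.3 kcal/mol plus 3.7 kcal/mol comes out at 19.0 kcal/mol, beside 17.2 kcal/mol computed in the conductor-like model of acetonitrile, a distance of 1.8 kcal/mol, outside the margin; with nothing added the gap would be 1.9 kcal/mol.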